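`Fc1ccccc1S[C:6]([O:5][CH2:4][CH:1]=[CH2:9])=[S:2]`

The ring to look at holds six atoms at the saddle point, S2, C6, O5, C4, C1 and C9, and it comes from this reaction: `Fc1ccccc1S[C:6]([O:5][CH2:4][CH:1]=[CH2:9])=[S:2]>>Fc1ccccc1S[C:6](=[O:5])[S:2][CH2:9][CH:1]=[CH2:4]`. On the left side, C6 is double-bonded to S2 and single-bonded to O5, and it also carries a sulfur bearing a fluorinated benzene ring. That sulfur stays on C6 on both sides of the arrow. O5 carries a three-carbon chain, C4, C1 and C9, with its double bond between C1 and C9. On the right side, the chain sits on S2 instead, joined through its other end. S2-C9 forms and O5-C4 breaks. C6-O5 rises to a double bond and S2-C6 drops to a single bond. C4-C1 rises to a double bond and C1-C9 drops to a single bond. The step drawn here, read from left to right, is a concerted [3,3] rearrangement of an O-allylic thiono compound to the S-allylic thiolo compound.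

The saddle point and the minima on both sides were optimised at B3LYP-D3(BJ)/def2-SVP. At the saddle point, the six atoms of the ring lie roughly as in the boat form of cyclohexane. Every other level here is a single point on those structures.

Before I plan anything around this step, I want plain answers to a few questions. How high is the climb to that saddle point? What is the energy gap between reactant and product? And when the same structures go to other levels, what do those levels give for each?

The setting, unless another is named: electronic energy, B3LYP-D3(BJ)/def2-SVP, the gas phase; a barrier is measured from the reactant at its lowest located minimum. The geometry's own level gives this step a 24.4 kcal/mol barrier above the reactant at its lowest located minimum, in electronic energy at B3LYP-D3(BJ)/def2-SVP in the gas phase. Between its two ends, the calculation has a -13.3 kcal/mol reaction energy between the reactant and the product, each at its lowest located minimum, in electronic energy at B3LYP-D3(BJ)/def2-SVP in the gas phase.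

Now the structures go to M06-2X/6-311+G(d,p). The saddle point there stands at a 29.4 kcal/mol barrier above the reactant at its lowest located minimum, in electronic energy at M06-2X/6-311+G(d,p)//B3LYP-D3(BJ)/def2-SVP in the gas phase. The two ends are separated by a -13.6 kcal/mol reaction energy between the reactant and the product, each at its lowest located minimum, in electronic energy at M06-2X/6-311+G(d,p)//B3LYP-D3(BJ)/def2-SVP in the gas phase. In electronic energy in the gas phase, the change from B3LYP-D3(BJ)/def2-SVP to M06-2X/6-311+G(d,p)//B3LYP-D3(BJ)/def2-SVP raises the barrier, counted from the reactant at its lowest located minimum, by 5.0 kcal/mol.

What comes back from a second basis set on that same functional? The next level is M06-2X/def2-TZVP. For the climb, this single point has a 30.9 kcal/mol barrier above the reactant at its lowest located minimum, in electronic energy at M06-2X/def2-TZVP//B3LYP-D3(BJ)/def2-SVP in the gas phase. For the two ends, it has a -13.3 kcal/mol reaction energy between the reactant and the product, each at its lowest located minimum, in electronic energy at M06-2X/def2-TZVP//B3LYP-D3(BJ)/def2-SVP in the gas phase. In electronic energy in the gas phase, the change from B3LYP-D3(BJ)/def2-SVP to M06-2X/def2-TZVP//B3LYP-D3(BJ)/def2-SVP raises the barrier, counted from the reactant at its lowest located minimum, by 6.5 kcal/mol.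

The basis set stays and the functional changes for the final level, ωB97X-D/def2-TZVP. The step shows a 29.9 kcal/mol barrier above the reactant at its lowest located minimum, in electronic energy at ωB97X-D/def2-TZVP//B3LYP-D3(BJ)/def2-SVP in the gas phase. Its two ends are separated by a -15.8 kcal/mol reaction energy between the reactant and the product, each at its lowest located minimum, in electronic energy at ωB97X-D/def2-TZVP//B3LYP-D3(BJ)/def2-SVP in the gas phase. In electronic energy in the gas phase, the change from B3LYP-D3(BJ)/def2-SVP to ωB97X-D/def2-TZVP//B3LYP-D3(BJ)/def2-SVP raises the barrier, counted from the reactant at its lowest located minimum, by 5.5 kcal/mol.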